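`CC(C)[N:5]=[N+:2]=[N-:6].C[C:1](C)=[CH2:3]`

Five atoms make up the ring in which the bonds change at the saddle point: N5, N2 and N6 of the azide `CC(C)[N:5]=[N+:2]=[N-:6]`, and C1 and C3 of the alkene `[CH2:3]=[C:1](C)C`. In the azide, N5 carries the isopropyl group, N2 is the central nitrogen with the formal positive charge, and N6 is the terminal nitrogen with the formal negative charge. In the alkene, C1 bears two methyl groups and C3 is the methylene end. The labelled reaction is `CC(C)[N:5]=[N+:2]=[N-:6].C[C:1](C)=[CH2:3]>>CC(C)[N:5]1[N:2]=[N:6][C:1](C)(C)[CH2:3]1`. Two bonds form: N5-C3 closes between the substituted nitrogen and the methylene carbon, and N6-C1 closes between the terminal nitrogen and the dimethyl-substituted carbon. As drawn, N5-N2 drops to a single bond and C3-C1 drops to a single bond, while the formal charges on N2 and N6 disappear in the product `CC(C)N1CC(C)(C)N=N1`.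

The saddle point and the minima on both sides were optimised at B3LYP-D3(BJ)/def2-SVP in the gas phase; every other level discussed below is a single point on those geometries. Two questions are then open for this case. By how much does the barrier of this one saddle point differ when another level evaluates the same set of geometries? And what does each level give for the barrier itself? A convention is needed before any energy is quoted: what follows is electronic energy at B3LYP-D3(BJ)/def2-SVP in the gas phase wherever nothing else is named, with each barrier counted from the separated molecules.

The shifts are taken in the order of the level names. Set against B3LYP-D3(BJ)/def2-SVP, B3LYP/6-31G(d)//B3LYP-D3(BJ)/def2-SVP raises the barrier, counted from the separated molecules, by 6.2 kcal/mol, both in electronic energy in the gas phase. Set against B3LYP-D3(BJ)/def2-SVP, M06-2X/6-31G(d)//B3LYP-D3(BJ)/def2-SVP raises the barrier, counted from the separated molecules, by 3.2 kcal/mol, both in electronic energy in the gas phase. Set against B3LYP-D3(BJ)/def2-SVP, PBE0-D3(BJ)/def2-TZVP//B3LYP-D3(BJ)/def2-SVP raises the barrier, counted from the separated molecules, by 3.5 kcal/mol, both in electronic energy in the gas phase. These three statements concern this cycloaddition alone, and no verdict on any of the levels is implied by them.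

The barriers themselves come next. In the calculation, on the geometries optimised at B3LYP-D3(BJ)/def2-SVP, the saddle point's and those of the minima on both sides, the barrier in electronic energy above the separated molecules in the gas phase comes to 15.7 kcal/mol at B3LYP-D3(BJ)/def2-SVP, 21.9 kcal/mol at B3LYP/6-31G(d), 14.7 kcal/mol at B3LYP-D3(BJ)/6-31G(d), 18.9 kcal/mol at M06-2X/6-31G(d) and 19.2 kcal/mol at PBE0-D3(BJ)/def2-TZVP.

The reaction energies complete the account of the same geometries. The level of the optimisation yields a reaction energy in electronic energy between the separate, relaxed molecules of the two sides at B3LYP-D3(BJ)/def2-SVP in the gas phase that comes to -27.7 kcal/mol. Next in the order stands a reaction energy in electronic energy between the separate, relaxed molecules of the two sides at B3LYP/6-31G(d)//B3LYP-D3(BJ)/def2-SVP in the gas phase that comes to -22.0 kcal/mol. With the dispersion term included, the computed value is a reaction energy in electronic energy between the separate, relaxed molecules of the two sides at B3LYP-D3(BJ)/6-31G(d)//B3LYP-D3(BJ)/def2-SVP in the gas phase that comes to -29.1 kcal/mol. The fourth level returns a reaction energy in electronic energy between the separate, relaxed molecules of the two sides at M06-2X/6-31G(d)//B3LYP-D3(BJ)/def2-SVP in the gas phase that comes to -35.3 kcal/mol. The series closes with a reaction energy in electronic energy between the separate, relaxed molecules of the two sides at PBE0-D3(BJ)/def2-TZVP//B3LYP-D3(BJ)/def2-SVP in the gas phase that comes to -30.2 kcal/mol.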